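When a sulfonyl azide meets an alkene with one substituent, which end of the azide ends up on the carbon that carries that substituent? Look at your two molecules, the azide `CS(=O)(=O)[N:8]=[N+:3]=[N-:4]` and the alkene `[CH2:7]=[CH:2]C1CCC1`. The nitrogen chain runs N8, N3, N4, with the sulfonyl group on N8 and N4 bare at the far end. The alkene has two carbons: C2 carries the cyclobutyl ring, and C7 is the methylene end. Each end of the chain has to find a carbon, and you can match them in two ways.

One match goes by the name substituted carbon at terminal nitrogen: `CS(=O)(=O)[N:8]=[N+:3]=[N-:4].C1CC([CH:2]=[CH2:7])C1>>CS(=O)(=O)[N:8]1[N:3]=[N:4][C@H:2](C2CCC2)[CH2:7]1`. Read the labels and you see that N8-C7 forms and N4-C2 forms. The other goes by the name substituted carbon at substituted nitrogen: `CS(=O)(=O)[N:8]=[N+:3]=[N-:4].C1CC([CH:2]=[CH2:7])C1>>CS(=O)(=O)[N:8]1[N:3]=[N:4][CH2:7][C@@H:2]1C1CCC1`. There, N8-C2 forms and N4-C7 forms. Either way the product holds a five-membered ring of three nitrogens and two carbons, N8-N3 drops to a single bond, and so does the carbon-carbon double bond of the alkene.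

So what is open? How long are the new bonds at each transition state, how high is each barrier, and do the two paths part at all?

Start with the substituted carbon at terminal nitrogen path, where the reacting atoms form a ring of five atoms at the saddle point. How do its two new bonds compare? In the optimised structure, N8-C7 at the transition state of the substituted carbon at terminal nitrogen path, 2.16 Å, and N4-C2, 2.16 Å, are about the same. Now take the substituted carbon at substituted nitrogen path, which also has a ring of five reacting atoms. Here, N8-C2 at the transition state of the substituted carbon at substituted nitrogen path, 2.23 Å, is longer than N4-C7, 2.11 Å.

Next, the heights. Both paths leave from the same two molecules. The setting, unless another is named: electronic energy, ωB97M-V/def2-TZVP//B3LYP-D3(BJ)/def2-SVP, the gas phase, with a barrier measured from the separated molecules. What does each path come to? The calculation finds that the barrier in electronic energy above the separated molecules at ωB97M-V/def2-TZVP//B3LYP-D3(BJ)/def2-SVP in the gas phase on the substituted carbon at substituted nitrogen path, 18.4 kcal/mol, and that on the substituted carbon at terminal nitrogen path, 18.8 kcal/mol, are about the same. How wide is the gap? The barrier in electronic energy above the separated molecules at ωB97M-V/def2-TZVP//B3LYP-D3(BJ)/def2-SVP in the gas phase of the substituted carbon at terminal nitrogen path and that of the substituted carbon at substituted nitrogen path lie 0.4 kcal/mol apart, which counts as about the same. Which path, then? The substituted carbon at substituted nitrogen path and the substituted carbon at terminal nitrogen path lie too close to name a winner.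

What can you still compare at the two transition states? Where do they stand along the way? For that and for the charges, one convention applies: charges are IAO charges and bond orders are Wiberg bond orders in the IAO basis, at B3LYP-D3(BJ)/def2-SVP. On position, the transition state is early in both paths. Now take N4, the bare end of the chain, which gains a new bond on both paths. What does it carry? In the computed structures, the charge on N4 at the transition state of the substituted carbon at substituted nitrogen path, -0.11 e, and that at the transition state of the substituted carbon at terminal nitrogen path, -0.12 e, are about the same. And the alkene carbons? The substituted carbon at terminal nitrogen path shows -0.24 e on C7 at the transition state of the substituted carbon at terminal nitrogen path and -0.13 e on C2. Its rival, the substituted carbon at substituted nitrogen path, shows -0.06 e on C2 at the transition state of the substituted carbon at substituted nitrogen path and -0.29 e on C7.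

What about the two ring products, `CS(=O)(=O)N1C[C@@H](C2CCC2)N=N1` and `CS(=O)(=O)N1N=NC[C@@H]1C1CCC1`? For these, the reaction energy in electronic energy between the separate, relaxed molecules of the two sides at ωB97M-V/def2-TZVP//B3LYP-D3(BJ)/def2-SVP in the gas phase on the substituted carbon at substituted nitrogen path, -32.0 kcal/mol, and that on the substituted carbon at terminal nitrogen path, -31.5 kcal/mol, are about the same. Finally, how far does the gap hang on the method? The barrier in electronic energy above the separated molecules at B3LYP-D3(BJ)/def2-SVP in the gas phase on the substituted carbon at substituted nitrogen path, 10.7 kcal/mol, and that on the substituted carbon at terminal nitrogen path, 10.9 kcal/mol, are about the same.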